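Look at `[OH+]=C([CH:8]=[CH2:6])[C:2](F)=[CH2:5]>>OC1=[C:2](F)[CH2:5][CH2:6][CH+:8]1`, and start with the groups that sit on or next to the reacting atoms. The step drawn here, read from left to right, is a Nazarov cyclisation.

What is the reactant? It is a protonated ketone: the positive charge is drawn on the oxygen, and that oxygen carries one hydrogen. The carbon double-bonded to this oxygen has no label, and it holds two arms. What stands in one arm? You find C8, a carbon with one hydrogen, double-bonded to C6, a methylene end. And in the other? There you find C2, which bears the fluorine and no hydrogen, double-bonded to C5, another methylene end.

Now read the skeleton as one chain of five carbons: C6, C8, the carbon bearing the oxygen, C2, C5. Both C8 and C2 sit right next to the carbon bearing the oxygen. Which of the labelled carbons carries a substituent other than hydrogen? Just one does: C2, with its fluorine.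

Which bonds change? The two methylene ends stand at the two ends of that chain, and C6-C5 forms between them. This new bond closes the chain into a ring. In the same step, C6-C8 drops to a single bond, and C2-C5 drops to a single bond.

What is new in the product? You now have a five-membered ring of carbons, in which C5 and C6 are neighbouring methylene groups. The positive charge is drawn on C8, which bears one hydrogen. The oxygen is a hydroxyl group on a ring carbon, and that ring carbon is double-bonded to C2, the carbon with the fluorine.

B3LYP-D3(BJ)/def2-SVP, gas phase, for energies, geometries and harmonic frequencies alike; in this class one molecule passes through the saddle point, and both barriers count from the reactant at its lowest located minimum. Vibrations keep half a quantum each even at absolute zero: the zero-point energy; its change on the way to the saddle point goes into the barrier. The barrier goes from 21.5 kcal/mol in electronic energy to 21.0 kcal/mol with zero-point energy: by -0.5 kcal/mol. 133 reactions counted for the class: a median correction of -0.8 kcal/mol, four in five between -1.0 kcal/mol and -0.5 kcal/mol. A margin of 0.3 kcal/mol around the electronic barrier less 0.8 kcal/mol took in at least four in five of these reactions: keep it for a further reaction. What the median correction gives here, 20.7 kcal/mol, misses the computed 21.0 kcal/mol by 0.3 kcal/mol: inside the margin.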